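On seeing `O[C:9]1[CH:2]=[CH:3][C@]2(C(C(OC)=O)=C[C@@H](C[C@@H]2[C@@]1(C[C@@H](c1ccoc1)OC(C)=O)C)O)C.C(#N)[CH:5]=[CH2:7]>>[C@@]12(C(C(OC)=O)=C[C@@H](C[C@@H]1[C@](C[C@H](OC(=O)C)c1ccoc1)([C@@:9]([CH:2]=[CH:3]2)([CH2:7][CH:5]C#N)O)C)O)C`, the forecaster reasoned that the radical at C9 should attack C7, the unsubstituted end of the acrylonitrile. What happens here is an addition of a carbon radical to an alkene with an acceptor group. It reasoned that the hydroxyl oxygen on C9 should raise the energy of the singly occupied orbital and make the radical nucleophilic. Such a radical should suit an electron-poor alkene. That match was expected to lower the barrier, with some charge flowing from the ring radical into the acrylonitrile.

Against this, the forecaster argued that C9 was allylic through its neighbouring double bond. Much of that delocalisation would be lost in forming the new bond, which should make the addition less exothermic and the barrier higher than for a simple tertiary alkyl radical. The forecaster judged that C9 lay beside a quaternary ring carbon with a methyl group and a large side chain. The alkene was expected to have a hard approach past these groups. The forecaster assumed that the large substrate and its hydroxyl group would hold the nitrile partner in a bound pair. Much of that binding should be lost at the saddle point, which should raise the apparent barrier. From the polar help and these costs the forecaster inferred a figure for the barrier.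

The forecaster reasoned that a stabilised radical and a step only moderately exothermic should put the transition state somewhat later than for a reactive alkyl radical. The groups around C9 should keep C9-C7 long at the saddle point, and the forecaster inferred a length from that.

For the numbers, the scale is gas-phase electronic energy, from the partners' complex. The neural network potential OrbMol v2 supplied geometries and energies.

The calculation gives the step a 22.8 kcal/mol barrier. The blind guess of 13.0 kcal/mol for the barrier proved 9.8 kcal/mol too low. Next comes a 6.5 kcal/mol reaction energy from the first minimum to the last. At this level the step is uphill from the partners' complex, so the guess of a moderately exothermic step did not hold. A single conformer and arrangement of the partners was followed, and a lower one is not ruled out.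

Now the bonds around the radical centre. In the drawing of the reactant, C9 carries the hydroxyl group and is bonded to C2, and C2 is double-bonded to C3. The reactant shows C2-C9 at 1.38 Å at the reactant end beside a C3-C2 length of 1.38 Å at the path's start. The transition state shows C2-C9 of length 1.46 Å at the saddle point beside C3-C2 measuring 1.33 Å in the transition state. The product shows a C2-C9 length of 1.51 Å in the path's last minimum beside C3-C2 measuring 1.32 Å at the path's end.

In the drawing, C7-C5 becomes single, and in the product C5, next to the cyano group, carries the unpaired electron. Across this alkene unit, the reactant has C7-C5 measuring 1.33 Å at the start of the path, the transition state has C7-C5 measuring 1.39 Å in the transition state, and the product has a C7-C5 distance of 1.49 Å at the path's end.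

That leaves the new bond. The product shows a C9-C7 distance of 1.57 Å in the path's last minimum, and the transition state shows a C9-C7 separation of 2.10 Å at the saddle point. The forecast of 2.27 Å for C9-C7 turned out 0.17 Å too long. The potential approximates ωB97M-V in def2-TZVPD.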